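`C[Si](C)(C)O/[C:1](=[CH:2]/[CH:7]=[CH2:8])[CH:6]=[CH2:9]`

Of the six carbons that react, C1 alone bears a group other than hydrogen and chain carbons: a trimethylsilyloxy group, joined through its oxygen, in `C[Si](C)(C)O/[C:1](=[CH:2]/[CH:7]=[CH2:8])[CH:6]=[CH2:9]>>C[Si](C)(C)O[C:1]1=[CH:6][CH2:9][CH2:8][CH:7]=[CH:2]1`.

As drawn, from left to right, this step is a 6 pi electrocyclic ring closure.

How are the six carbons joined in the open molecule? They form one unbranched chain in the order C9, C6, C1, C2, C7, C8, and three double bonds alternate with two single bonds along it. C6-C9, C2-C1 and C8-C7 are the double bonds, and C1-C6 and C7-C2 are the single bonds.

What do the chain carbons carry? C8 and C9 are methylene ends with two hydrogens each. C2, C6 and C7 bear one hydrogen each.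

How does the drawn geometry place the chain? Across the double bond between C1 and C2, C6 and C7 stand cis to each other, and the oxygen stands trans to C7.

Which bond is new? C8-C9 forms between the two methylene ends, and it is the one new bond of the step. No bond breaks, and no hydrogen changes its carbon. The silicon, its three methyl groups and the oxygen stay as drawn.

What happens to the double bonds? C6-C9 drops to a single bond. C2-C1 drops to a single bond. C8-C7 drops to a single bond. C7-C2 rises to a double bond. C1-C6 rises to a double bond.

What is the product? It is a cyclohexadiene, a six-membered ring of carbon atoms. C8 and C9 are now its two neighbouring methylene carbons, and the trimethylsilyloxy group now stands on a ring carbon of one double bond.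

Both barriers count from the reactant at its lowest located minimum, at B3LYP-D3(BJ)/def2-SVP, with geometries and harmonic frequencies of that level, as an ideal gas at 298.15 K and 1 atm; in this class one molecule passes through the saddle point.

Added here are the changes in zero-point energy and thermal enthalpy and the entropy term, which is minus the temperature times the change in entropy.

In electronic energy 28.4 kcal/mol, in free energy 28.9 kcal/mol: this reaction's correction comes to +0.5 kcal/mol.

One molecule keeps its translation and nearly all its rotation: the entropy term alone comes to +1.5 kcal/mol.

173 reactions counted for the class: a median correction of +0.8 kcal/mol, four in five between 0.0 kcal/mol and +1.3 kcal/mol; here it lies inside that range.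

For a further reaction of the class: its electronic barrier plus 0.8 kcal/mol, margin 0.8 kcal/mol: enough in at least four of five counted reactions.

For this reaction the sum is 29.2 kcal/mol, the computed barrier 28.9 kcal/mol: a gap of 0.3 kcal/mol, inside the margin.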